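Student: What does the boron group do in this ketone, and how high is the climb?

Tutor: Let us begin with what the drawing gives us, because much can be read from it before any energy enters. Here is the step: `N#Cc1cccc([C:8](=[O:3])[CH2:2][B:1]2OCCCO2)c1>>N#Cc1cccc([C:8]([O:3][B:1]2OCCCO2)=[CH2:2])c1`. On the left, B1 is attached to the methylene carbon C2, and C2 is attached to the carbonyl carbon C8. C8 carries the carbonyl oxygen O3 and a benzene ring that also bears a cyano group. B1 carries two oxygens, and a chain of three carbons ties these oxygens into a ring. Following the atoms from B1 through C2 and C8 to O3 gives a chain of four atoms. On the right, B1 sits on O3, and C2 has become a terminal methylene end. So B1-O3 forms and B1-C2 breaks. Between them, C2-C8 rises to a double bond and C8-O3 drops to a single bond.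

The step drawn here, read from left to right, is a 1,3-shift of boron from carbon to oxygen in an alpha-boryl ketone.

Now consider how someone might reason from the structures alone. The forecaster reasoned that the two ring oxygens would ease the demand of boron for a lone pair. It argued that the nearness of O3 to B1 would still make the step fairly accessible. It thought the boron would draw in the oxygen lone pair, so B1-O3 should form ahead of the cleavage of B1-C2. It expected a clearly exothermic step because the boron-oxygen bond gained should be much stronger than the boron-carbon bond lost. The forecaster concluded that the transition state should be early. It pictured a single concerted transition state and one stage throughout.

Now we can walk along the path. By bond order is meant the Wiberg bond order in the IAO basis, by charge the IAO charge. Unless something else is named, barriers are counted from the minimum at the reactant end of the path and given in electronic energy, in the gas phase, at B3LYP-D3(BJ)/def2-SVP.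

Take the two bonds at boron, B1-O3 and B1-C2, and read them along the way. In the calculation, the point at 3% of the stretch of the path in which the bonds change has an electronic energy at B3LYP-D3(BJ)/def2-SVP in the gas phase of 9.6 kcal/mol above the minimum at the reactant end of the path, with 2.26 Å for B1-O3 (bond order 0.10), 1.60 Å for B1-C2 (0.89).

Where does the transition state lie? The transition state is reached at 47% of the stretch of the path in which the bonds change. Back to B1-O3 and B1-C2: the point at 47% of the stretch of the path in which the bonds change has an electronic energy at B3LYP-D3(BJ)/def2-SVP in the gas phase of 27.8 kcal/mol above the minimum at the reactant end of the path, with 1.58 Å for B1-O3 (bond order 0.64), 1.88 Å for B1-C2 (0.51). The point at 47% of that stretch is not the path's end: its energy stands 38.6 kcal/mol above the minimum at the product end of the path. The step has a reaction energy of -10.8 kcal/mol in electronic energy between the minima at the two ends of the path at B3LYP-D3(BJ)/def2-SVP in the gas phase.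

How high is the barrier? The calculation arrives at a barrier that comes to 26.4 kcal/mol in electronic energy above the minimum at the reactant end of the path at ωB97M-V/def2-TZVP//B3LYP-D3(BJ)/def2-SVP in the gas phase. Alongside it stands a barrier that comes to 27.8 kcal/mol in electronic energy above the minimum at the reactant end of the path at B3LYP-D3(BJ)/def2-SVP in the gas phase. The blind forecast of 23.0 kcal/mol for the barrier in electronic energy above the minimum at the reactant end of the path at B3LYP-D3(BJ)/def2-SVP in the gas phase lies 4.8 kcal/mol under the calculated value. As for the position of the transition state, the blind forecast that the transition state would be early does not hold: at the transition state the two forming and breaking bonds stand, on average, at 52% of their change in bond order; under 40% counts as early and over 60% as late, so it is central; the per cent of the stretch measures something else, the place on the way.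

Do the bonds change together or one after the other? B1-O3 is half changed at 40% of the stretch of the path in which the bonds change. Likewise, B1-C2 is half changed at 49% of that stretch. The blind forecast that B1-O3 would change before B1-C2 along the path has the numbers leaning its way: they put B1-O3 ahead, though not by enough on every measure for a firm call. Concerning the shape of the path, the forecast that the path would run in one stage holds: along the path the bonds change in one stage.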